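The bonds to be made and broken stand in `COC(=O)[c:7]1[n:4][n:8][cH:11][n:2][n:5]1.c1csc([C:10]#[CH:6])c1>>COC(=O)[C@:7]12[N:4]=[N:8][C@H:11]([N:2]=[N:5]1)[CH:6]=[C:10]2c1cccs1`: C7-C10 and C11-C6 have to form, and no bond is broken outright, since every pair of atoms bonded on the left stays bonded on the right.

The step drawn here, read from left to right, is a Diels-Alder reaction of an azine with an alkyne.

What are the two molecules on the left? The first, `COC(=O)[c:7]1[n:4][n:8][cH:11][n:2][n:5]1`, is the methyl ester of a tetrazine, a six-membered ring of four nitrogen atoms and two carbon atoms, in the sequence C7, N4, N8, C11, N2, N5. The second, `[CH:6]#[C:10]c1cccs1`, is a thiophene with an ethynyl group on the ring carbon next to sulfur; its triple bond joins C10 to the terminal carbon C6.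

What sits at the reacting atoms? C7 carries the methyl ester group and C11 a hydrogen atom, and the two stand opposite each other in the ring, with two nitrogen atoms between them on either path. C10 carries the thiophene ring and C6 a hydrogen atom. The new bond C7-C10 links the ester-bearing carbon to the thiophene-bearing carbon; the new bond C11-C6 links the two carbons that carry hydrogen.

What is the molecule on the right? The product, `COC(=O)[C@:7]12[N:5]=[N:2][C@H:11]([CH:6]=[C:10]1c1cccs1)[N:8]=[N:4]2`, is one bicyclic molecule: C7 and C11 are bridgeheads, joined by three bridges of two atoms each, two of nitrogen and one of carbon.

Which bonds change their drawn order on the way there? C7-N5, C7-N4, N2-C11 and N8-C11 each drops to a single bond. N5-N2 and N4-N8 each rises to a double bond. C10-C6 drops to a double bond.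

The two reaction energies told here are taken between the separate, relaxed molecules of the two sides, as the product side's energy less the reactant side's; geometries, harmonic frequencies and energies are all computed at B3LYP-D3(BJ)/def2-SVP in the gas phase; throughout this class two molecules become one. This step has an electronic reaction energy of -42.2 kcal/mol; with zero-point energy it stands at -39.0 kcal/mol: a correction of +3.2 kcal/mol. Every vibration keeps some energy even at absolute zero, its zero-point energy, and the correction is the change of that energy; one molecule made from two has more vibrations than the two had together. Leaving the class aside and counting all 30,156 computed steps in which two molecules become one, none larger than 28 non-hydrogen atoms, the corrections centre on a median of +4.5 kcal/mol, with four in five between +3.4 kcal/mol and +5.6 kcal/mol; for a step whose class is not counted, that gives the rule by the count of molecules: electronic reaction energy plus 4.5 kcal/mol, margin 1.1 kcal/mol. That margin comes from the classes counted, most of them cycloadditions, and holds less often outside them. +3.5 kcal/mol is the median correction of 182 counted steps of this one class; four in five of them lie from +3.0 kcal/mol to +3.9 kcal/mol; this step lies inside that range. Knowing the class sharpens the estimate: add 3.5 kcal/mol to the electronic reaction energy of a further step to reach the one with zero-point energy, margin 0.5 kcal/mol, that range's farthest reach from its median, which covers at least four in five of the counted steps; it is the correction's spread that the margin measures: how accurate the reaction energy is at this level is another matter. For this step the count of molecules alone leads to -37.7 kcal/mol, the calculation to -39.0 kcal/mol: a gap of 1.3 kcal/mol, outside the count's margin of 1.1 kcal/mol. The class's rule on this step: -42.2 kcal/mol plus 3.5 kcal/mol gives -38.7 kcal/mol, which lies 0.3 kcal/mol from the computed -39.0 kcal/mol, inside the class's margin of 0.5 kcal/mol; on this step the class's rule is the closer of the two.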